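`O=[C:4]1[C@@H:2]2[C@@H](c3ccccc3Cl)C[C@@H:3]([CH:7]=[CH:1]2)[O:5]1`

C2-C4 and C3-O5 are the two bonds that break in `O=[C:4]1[C@@H:2]2[C@@H](c3ccccc3Cl)C[C@@H:3]([CH:7]=[CH:1]2)[O:5]1>>O=[C:4]=[O:5].Clc1ccccc1[C@H]1C[CH:3]=[CH:7][CH:1]=[CH:2]1`, and no pair of atoms that stands apart in the reactant is joined on the product side. The step drawn here, read from left to right, is a retro-Diels-Alder loss of carbon dioxide from the bicyclic adduct of a 2-pyrone and an alkene. The reactant `O=[C:4]1[O:5][C@@H:3]2[CH:7]=[CH:1][C@H:2]1[C@@H](c1ccccc1Cl)C2` is a bicycle with two bridgehead carbons, spanned by three bridges of two atoms each. One bridge is a cyclic ester unit, one is a carbon-carbon double bond, and one is a saturated unit of a methine and a methylene carbon. The ortho-chlorophenyl group stands on that methine carbon. C2 is the bridgehead that carries the carbonyl carbon C4, and C3 is the bridgehead that carries the ring oxygen O5. Besides O5, C4 bears a carbonyl oxygen. C2 also bears one hydrogen, the alkene carbon C1 and the methine carbon with its aryl group. C3 also bears one hydrogen, the alkene carbon C7 and the methylene carbon. One product is carbon dioxide `O=[C:4]=[O:5]`, in which C4 carries O5 and the former carbonyl oxygen, each by a double bond. O5-C4 rises to a double bond. The other product is the cyclohexadiene `Clc1ccccc1[C@@H]1[CH:2]=[CH:1][CH:7]=[CH:3]C1`, a six-membered carbocycle. C2-C1 and C7-C3 each rise to a double bond, and C1-C7 drops to a single bond. In this ring the methine carbon stands between C2 and the methylene carbon, and the methylene carbon is bonded to C3. All energies are electronic energies in the gas phase; the two levels differ in how the energy is computed, not in the structures: the geometries are those of B3LYP-D3(BJ)/def2-SVP; by reaction energy is meant the difference between the separate, relaxed molecules of the two sides. At B3LYP-D3(BJ)/def2-SVP this step's reaction energy is -3.9 kcal/mol; at ωB97M-V/def2-TZVP it is -2.6 kcal/mol: a shift of +1.3 kcal/mol. Within the class, over 384 counted steps, the median shift is +1.5 kcal/mol and eight of ten fall between +0.7 kcal/mol and +2.7 kcal/mol; among those counted, this step lies inside that span. On a further step of the class, add 1.5 kcal/mol to the value at B3LYP-D3(BJ)/def2-SVP, and the result estimates that step's reaction energy at ωB97M-V/def2-TZVP; 1.2 kcal/mol is the margin (how far that span reaches from its median); the margin tells how well the one level can stand in for the other in this class, not how accurate either is. Applied to this step, the rule turns -3.9 kcal/mol into -2.4 kcal/mol (plus 1.5 kcal/mol); the calculation at ωB97M-V/def2-TZVP has -2.6 kcal/mol, 0.2 kcal/mol away, inside the margin.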